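`N#C[C:5]1=[C:1](C#N)[C@:2]2(c3ccc(Cl)cc3)[CH:10]=[CH:7][C@H:4]1[CH2:8][CH2:9]2`

C2 carries the chlorophenyl group and is bonded to C1, C10 and C9. C1 and C5 each carry a cyano group and share a drawn double bond. C10 and C7 share the other drawn double bond. C4 carries one hydrogen and is bonded to C5, C7 and C8. C8 and C9 are the two methylene carbons of the bridge.

The reaction as drawn is `N#C[C:5]1=[C:1](C#N)[C@:2]2(c3ccc(Cl)cc3)[CH:10]=[CH:7][C@H:4]1[CH2:8][CH2:9]2>>N#C[c:5]1[c:1](C#N)[c:2](-c2ccc(Cl)cc2)[cH:10][cH:7][cH:4]1.[CH2:8]=[CH2:9]`. As drawn, from left to right, this step is a retro-Diels-Alder loss of an alkene from a bicyclooctadiene to an arene.

Two bonds break, C2-C9 and C4-C8. In the drawing, C8-C9 rises to a double bond, and the carbons C5, C1, C2, C10, C7 and C4 stay behind as the ring of the arene.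

The forecaster reasoned that stretching C2-C9 would put electron density or radical character on C2, where the aryl ring and the dicyanoalkene could spread it. The forecaster thought C4 would get weaker help as a plain methine. It therefore expected C2-C9 to change before C4-C8. The forecaster reasoned that both bonds would still loosen in one motion, since the six-membered ring could not delocalise its electrons until both were gone. It expected a single stage through one transition state, with no intermediate on the way. The forecaster reasoned that the step would run strongly downhill, and it expected an early transition state. The forecaster thought the cyano groups and the aryl group at C2 would lower the barrier by stabilising the loosened transition state.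

Now the path itself. For the numbers that come, unless something else is named, an energy here is an electronic energy at B3LYP-D3(BJ)/def2-SVP in the gas phase, and a barrier is counted from the minimum at the reactant end of the path. By bond order is meant the Wiberg bond order in the IAO basis.

The two bonds to watch are the ones to the bridge. For C2-C9 and C4-C8, at 2% of the stretch of the path in which the bonds change the electronic energy at B3LYP-D3(BJ)/def2-SVP in the gas phase is 7.1 kcal/mol above the minimum at the reactant end of the path, with C2-C9 at 1.74 Å (bond order 0.86), C4-C8 at 1.60 Å (0.92).

Where does the transition state lie? The transition state comes at 46% of the stretch of the path in which the bonds change.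

How high is it? The calculation gives a barrier of 28.2 kcal/mol in electronic energy above the minimum at the reactant end of the path at B3LYP-D3(BJ)/def2-SVP in the gas phase. Beside it stands a barrier of 35.0 kcal/mol in electronic energy above the minimum at the reactant end of the path at ωB97M-V/def2-TZVP//B3LYP-D3(BJ)/def2-SVP in the gas phase.

The blind forecast of 35.0 kcal/mol for the barrier in electronic energy above the minimum at the reactant end of the path at B3LYP-D3(BJ)/def2-SVP in the gas phase came out 6.8 kcal/mol too high. The blind forecast that the transition state would be early does not hold: judged by how far the bond changes have come, the transition state is central. The forecast that the path would run in one stage holds: the path has a single stage.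

Do the two bridge bonds change together or one after the other? C2-C9 reaches half of its change at 42% of the stretch of the path in which the bonds change, and C4-C8 reaches half of its change at 48% of that stretch. Concerning the sequence, the blind forecast that C2-C9 would change before C4-C8 along the path has the numbers leaning in its favour: they put C2-C9 ahead, though not by enough on every measure for a firm call.

Then, for C2-C9 and C4-C8, at 50% of the stretch of the path in which the bonds change the electronic energy at B3LYP-D3(BJ)/def2-SVP in the gas phase is 27.8 kcal/mol above the minimum at the reactant end of the path, with C2-C9 at 2.23 Å (bond order 0.37), C4-C8 at 2.07 Å (0.44).

The point at 50% of that stretch is not the path's end: its energy stands 33.2 kcal/mol above the minimum at the product end of the path. The whole step has a reaction energy in electronic energy between the minima at the two ends of the path at B3LYP-D3(BJ)/def2-SVP in the gas phase that comes to -5.4 kcal/mol.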